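Two new bonds have to be made in `CC(=O)/[CH:9]=[CH:8]/[CH:5]=[CH2:6].CC(=O)OC[CH:4]=[O:2]>>CC(=O)OC[C@@H:4]1[CH2:6][CH:5]=[CH:8][C@@H:9](C(C)=O)[O:2]1`: C6-C4 and C9-O2. The carbonyl bond C4-O2 drops to a single bond, C6-C5 and C8-C9 each drop to a single bond, and C5-C8 rises to a double bond. The new ring holds six atoms: O2, C4, C6, C5, C8 and C9, with the acetoxymethyl group on C4 and the acetyl group on C9.

The step drawn here, read from left to right, is a hetero-Diels-Alder reaction of a diene with a heterodienophile.

The saddle point on this path is the exo one, with acetoxymethyl as the reference group and the carbonyl group on C9 s-trans; the reacting atoms form a ring of six atoms there. How high does it lie? And which number deserves the name of barrier, when one saddle point can be quoted in several ways?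

To begin with, what follows is electronic energy at ωB97M-V/def2-TZVP on geometries from B3LYP-D3(BJ)/def2-SVP in the gas phase, with each barrier counted from the separated molecules, wherever nothing else is named. The calculation gives a 24.9 kcal/mol barrier at ωB97M-V/def2-TZVP//B3LYP-D3(BJ)/def2-SVP in the gas phase, in electronic energy, above the separated molecules.

What do the vibrations of the molecules contribute? The next entry on the ladder is a 27.5 kcal/mol barrier at ωB97M-V/def2-TZVP//B3LYP-D3(BJ)/def2-SVP in the gas phase, in electronic energy with zero-point energy, above the separated molecules. Next in line stands a 26.2 kcal/mol barrier at ωB97M-V/def2-TZVP//B3LYP-D3(BJ)/def2-SVP in the gas phase, in enthalpy, above the separated molecules.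

The free energy of activation is the difference in Gibbs free energy between the saddle point and the starting point of the count, the quantity that enters the rate constant of transition state theory. For this step it comes out as a 42.1 kcal/mol barrier at ωB97M-V/def2-TZVP//B3LYP-D3(BJ)/def2-SVP in the gas phase, in free energy (harmonic, 1 atm), above the separated molecules. The soft vibrations can be handled in another way, and that treatment yields a 42.6 kcal/mol barrier at ωB97M-V/def2-TZVP//B3LYP-D3(BJ)/def2-SVP in the gas phase, in free energy (low modes after Grimme, 1 atm), above the separated molecules. The standard state remains: the two versions come to a 40.2 kcal/mol barrier at ωB97M-V/def2-TZVP//B3LYP-D3(BJ)/def2-SVP in the gas phase, in free energy (harmonic, 1 M), above the separated molecules and a 40.7 kcal/mol barrier at ωB97M-V/def2-TZVP//B3LYP-D3(BJ)/def2-SVP in the gas phase, in free energy (low modes after Grimme, 1 M), above the separated molecules.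

From where should the count start? A second zero leads to a 29.2 kcal/mol barrier at ωB97M-V/def2-TZVP//B3LYP-D3(BJ)/def2-SVP in the gas phase, in electronic energy, above the complex of the two partners. Among the free energies, the corresponding count is a 32.6 kcal/mol barrier at ωB97M-V/def2-TZVP//B3LYP-D3(BJ)/def2-SVP in the gas phase, in free energy (low modes after Grimme, 1 atm), above the complex of the two partners.

Where does the step lead? The path ends with a reaction energy of -21.7 kcal/mol at ωB97M-V/def2-TZVP//B3LYP-D3(BJ)/def2-SVP in the gas phase, in electronic energy, between the minima at the two ends of the path. The geometry method finds a reaction energy of -17.4 kcal/mol at B3LYP-D3(BJ)/def2-SVP in the gas phase, in electronic energy, between the minima at the two ends of the path.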